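Start with what the forecaster could see, and what it could not. It had the structures, the changing bonds, the level and the medium, and no number of the calculation. You get the same view:

`CC(C)O[c:1]1[cH:8][n:3]c(nc1)-c1nc(Nc2c(cccn2)C)sn1.[CH3:4]>>c1(C)c(Nc2nc(C3=[N:3][C@H:8]([C:1](OC(C)C)C=N3)[CH3:4])ns2)nccc1`

As drawn, the step is an attack of a small carbon radical at a carbon of a six-membered aromatic ring.

Read the drawing with me. C4 is the carbon of the methyl radical. C8 is a ring carbon that carries hydrogen, with N3 on one side and C1 on the other, and C1 bears the isopropoxy group. The ring has six atoms, two of them nitrogen. Which bond forms? C8-C4. In the product as drawn, C8-C1 falls to a single bond, N3-C8 becomes a single bond, and the unpaired electron is drawn on C1.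

What should the barrier be? The forecaster reasoned that the loss of aromatic character would be the cost. The new carbon-carbon sigma bond should offset it. The forecaster thought the methyl radical mildly nucleophilic and the diazine ring a better acceptor than benzene. C8 should be activated by the adjacent ring nitrogen and by the thiadiazole ring. The forecaster reasoned that delocalisation in the adduct radical would lower the barrier a little. The isopropoxy group should donate electron density into the ring and trim the polar advantage. Its oxygen next to C8 should add slight hindrance. On balance the forecaster expected a barrier a little below that for benzene. The step should release energy, so the transition state should come early. The forecaster pictured a long forming C8-C4 bond.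

Now the calculation. Counting starts at the separated molecules, in gas-phase electronic energy. Behind both energies and geometries stands a neural network potential, OrbMol v2.

What does the whole step deliver? You get a reaction energy of -19.1 kcal/mol between the separate, relaxed molecules of both sides. And how high is the climb? The computation yields a barrier that comes to 7.1 kcal/mol. The blind guess of 7.0 kcal/mol for the barrier lies 0.1 kcal/mol under the calculated value. The path started from one starting conformer.

Turn to the geometry, and take the ring bonds at C8. The bond to C1 shows C8-C1 at 1.39 Å at the path's start, a C8-C1 distance of 1.41 Å in the transition state and a C8-C1 distance of 1.49 Å at the product end of the path. The bond to N3 shows N3-C8 measuring 1.33 Å at the start of the path, an N3-C8 distance of 1.36 Å in the transition structure and an N3-C8 distance of 1.45 Å at the path's product end.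

What about the new bond? The product has C8-C4 at 1.54 Å at the product end of the path. The optimised transition state has a C8-C4 length of 2.17 Å at the saddle point. The forecast of 2.31 Å for C8-C4 is 0.14 Å longer than the calculated value. The potential approximates ωB97M-V/def2-TZVPD. To agree with DFT on similar steps, the energy of the separated reactants was raised by four tenths of a kcal/mol.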